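Here is the step, `FC(F)[CH2:6][OH:4].COC[C:7](C)=[O:9]>>FC(F)[CH:6]=[O:4].COC[C@H:7](C)[OH:9]`: how high is its barrier, and what does its transition state look like?

The forecaster pictured both hydrogens moving in a single event, in one cyclic arrangement. As drawn, from left to right, this step is an uncatalysed transfer of two hydrogens from an alcohol to a carbonyl group. Before following that thought, let us read the drawing slowly. Partner A is `[OH:4][CH2:6]C(F)F`, which bears C6, O4, H6 and H4, and partner B is `COC[C:7](C)=[O:9]`, which bears C7 and O9. C6 carries a difluoromethyl group, the hydroxyl oxygen O4 and H6, and H4 is bonded to O4. C7 is the carbonyl carbon of partner B. It is double-bonded to O9 and carries a methyl group and a methoxymethyl group. Reading from left to right, H6-C6 and O4-H4 break, and H6-C7 and H4-O9 form. In the same step C6-O4 rises to a double bond and C7-O9 drops to a single bond. On the right stand `O=CC(F)F` and `COC[C@H](C)O`.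

Now back to the forecaster. The forecaster reasoned that a transfer with no metal, acid or base to help would be costly from the outset. It thought the difluoromethyl group would pull electron density from the carbon-hydrogen bond that must release H6. That should make C6 a poor source of hydride, and the barrier would climb further. It thought the methoxymethyl group beside C7 would offer only small help. The forecaster judged that the difluoromethyl group would also destabilise the aldehyde product, so the overall transfer should be endergonic. The forecaster inferred that such a transfer should have a late transition state. In that picture H6-C6 would be stretched, and O4-H4 would be stretched too as H4 moved toward O9.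

Let me take the calculation slowly, one bond at a time, and set each number beside the thing it answers. Take the carbon-hydrogen bond at C6. The calculation has H6-C6 measuring 1.11 Å at the reactant end of the path, and then H6-C6 measuring 1.33 Å at the transition state. The forecast of 1.45 Å for H6-C6 came out 0.12 Å too long. The oxygen side comes next. The optimised structures have O4-H4 measuring 0.98 Å at the reactant end of the path, and then O4-H4 measuring 1.30 Å at the transition state. The forecast of 1.22 Å for O4-H4 came out 0.08 Å too short, which counts as a hit. For the two bonds being made, the saddle point has H6-C7 measuring 1.35 Å and H4-O9 measuring 1.11 Å. Then come H6-C7 measuring 1.11 Å at the product end of the path and H4-O9 measuring 0.97 Å.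

Lengths are one yardstick, and bond orders are another. For the terms used from here on, by bond order is meant the Wiberg bond order in the IAO basis, by charge the IAO charge, at B3LYP-D3(BJ)/def2-SVP. The two bonds to H6 show an H6-C6 bond order of 0.47 at the transition state and an H6-C7 bond order of 0.44. H6-C6 and H6-C7 are about equally far along at the transition state. The two bonds to H4 show an O4-H4 bond order of 0.34 at the transition state and an H4-O9 bond order of 0.53. At the transition state, H4-O9 and O4-H4 are about equally far along. The two carbon-oxygen bonds show a C6-O4 bond order of 1.36 at the transition state and a C7-O9 bond order of 1.25.

So what does the whole transition state look like? The path has a single stage. On average the four forming and breaking bonds stand at 53% of their change in bond order at the transition state, and the path has a synchronicity of 0.94 at the transition state. The blind forecast that the transition state would be late does not hold: the transition state is central.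

Next, look at the atoms that change their partners. The alcohol carbon shows C6 with a charge of -0.05 e at the reactant end of the path, and then C6 with a charge of 0.10 e at the transition state. The carbonyl carbon shows C7 with a charge of 0.41 e at the reactant end of the path, and then C7 with a charge of 0.29 e at the transition state.

How do the frontier orbitals of the two molecules pair up? Partner A brings the HOMO of partner A at -7.9 eV at B3LYP-D3(BJ)/def2-SVP and the LUMO of partner A at 1.4 eV at B3LYP-D3(BJ)/def2-SVP. Partner B brings the HOMO of partner B at -6.8 eV at B3LYP-D3(BJ)/def2-SVP and the LUMO of partner B at -0.5 eV at B3LYP-D3(BJ)/def2-SVP. The gap from the HOMO of partner B to the LUMO of partner A at B3LYP-D3(BJ)/def2-SVP, 8.3 eV, is larger than the gap from the HOMO of partner A to the LUMO of partner B at B3LYP-D3(BJ)/def2-SVP, 7.4 eV.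

Now the energies. Energies are given in free energy (low modes after Grimme, 1 M) at ωB97X-D/def2-TZVP//B3LYP-D3(BJ)/def2-SVP in the gas phase and a barrier is counted from the complex of the two partners, unless something else is named. Between the two ends of the path the calculation places a 17.6 kcal/mol reaction energy between the minima at the two ends of the path, in free energy (low modes after Grimme, 1 M) at ωB97X-D/def2-TZVP//B3LYP-D3(BJ)/def2-SVP in the gas phase. For the climb itself, one figure to start from is a barrier of 22.0 kcal/mol above the separated molecules, in electronic energy at B3LYP-D3(BJ)/def2-SVP in the gas phase. This figure can be split by partner. The 62.2 kcal/mol of electronic energy to distort partner A, the 17.8 kcal/mol of electronic energy to distort partner B and the electronic interaction energy of -58.0 kcal/mol between them add up to the barrier of 22.0 kcal/mol in electronic energy above the separated molecules at B3LYP-D3(BJ)/def2-SVP in the gas phase. The electronic distortion energy of partner B at B3LYP-D3(BJ)/def2-SVP in the gas phase, 17.8 kcal/mol, is smaller than that of partner A, 62.2 kcal/mol.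

In the calculation, the height you asked about is a barrier of 39.2 kcal/mol above the complex of the two partners, in free energy (low modes after Grimme, 1 M) at ωB97X-D/def2-TZVP//B3LYP-D3(BJ)/def2-SVP in the gas phase. The blind forecast of 47.0 kcal/mol for the barrier in free energy (low modes after Grimme, 1 M) above the complex of the two partners at ωB97X-D/def2-TZVP//B3LYP-D3(BJ)/def2-SVP in the gas phase came out 7.8 kcal/mol too high.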